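The question is how high the barrier of the step below is, and how far that number depends on the kind of energy and the level quoted.

In `N#Cc1cccc([N:2]=[N+:6]=[N-:8])c1` the aryl ring sits on N2 and carries a cyano group in the meta position, while N8 is the free end of the nitrogen chain. In `N#CC[CH:5]=[CH2:4]` a cyanomethyl group sits on C5, and C4 is a bare methylene end. The step as drawn is `N#Cc1cccc([N:2]=[N+:6]=[N-:8])c1.N#CC[CH:5]=[CH2:4]>>N#CC[C@@H:5]1[N:8]=[N:6][N:2](c2cccc(C#N)c2)[CH2:4]1`. The step drawn here, read from left to right, is a 1,3-dipolar cycloaddition of an azide to an alkene. N2-C4 and N8-C5 are the new bonds, a ring of five atoms closes, and N2-N6 and C4-C5 each drop to a single bond.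

The forecaster reasoned that a cyano group one saturated carbon from the double bond would exert only a mild pull. The forecaster thought that the meta cyano group would improve the match between the partners only slightly. The forecaster expected a barrier of the kind azides give with simple alkenes. The forecaster reasoned that two pi bonds would be traded for two new sigma bonds. The forecaster argued that lost conjugation with the aryl ring would temper that gain. The forecaster concluded that the electronic energy should be clearly exothermic.

The level is ωB97M-V/def2-TZVP//B3LYP-D3(BJ)/def2-SVP in the gas phase, the energies are given in electronic energy and a barrier is counted from the separated molecules, unless something else is named. For this saddle point the calculation gives a 17.6 kcal/mol barrier at ωB97M-V/def2-TZVP//B3LYP-D3(BJ)/def2-SVP in the gas phase, in electronic energy, above the separated molecules. On the barrier, the blind forecast of 19.0 kcal/mol for the barrier in electronic energy above the separated molecules at ωB97M-V/def2-TZVP//B3LYP-D3(BJ)/def2-SVP in the gas phase turned out 1.4 kcal/mol too high, which counts as a hit.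

The kind of energy comes next. With the zero-point term the saddle point stands at an 18.8 kcal/mol barrier at ωB97M-V/def2-TZVP//B3LYP-D3(BJ)/def2-SVP in the gas phase, in electronic energy with zero-point energy, above the separated molecules. Enthalpy brings an 18.2 kcal/mol barrier at ωB97M-V/def2-TZVP//B3LYP-D3(BJ)/def2-SVP in the gas phase, in enthalpy, above the separated molecules. As a free energy the same saddle point has a 31.4 kcal/mol barrier at ωB97M-V/def2-TZVP//B3LYP-D3(BJ)/def2-SVP in the gas phase, in free energy (harmonic, 1 atm), above the separated molecules. The treatment of low modes yields a 32.6 kcal/mol barrier at ωB97M-V/def2-TZVP//B3LYP-D3(BJ)/def2-SVP in the gas phase, in free energy (low modes after Grimme, 1 atm), above the separated molecules.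

A standard state names the reference pressure or concentration to which every species in a free energy is referred, and for dissolved species that reference is a concentration. On the concentration scale the harmonic treatment yields a 29.5 kcal/mol barrier at ωB97M-V/def2-TZVP//B3LYP-D3(BJ)/def2-SVP in the gas phase, in free energy (harmonic, 1 M), above the separated molecules. The low-mode treatment on that scale comes to a 30.7 kcal/mol barrier at ωB97M-V/def2-TZVP//B3LYP-D3(BJ)/def2-SVP in the gas phase, in free energy (low modes after Grimme, 1 M), above the separated molecules.

The level of theory remains. Level after level on the same structures (the saddle point and the minima on both sides, from B3LYP-D3(BJ)/def2-SVP), the barrier in electronic energy above the separated molecules in the gas phase reads 11.5 kcal/mol at B3LYP-D3(BJ)/def2-SVP, 15.8 kcal/mol at ωB97X-D/def2-SVP, 19.8 kcal/mol at ωB97X-D/def2-TZVP and 17.6 kcal/mol at ωB97M-V/def2-TZVP. Set against B3LYP-D3(BJ)/def2-SVP, ωB97X-D/def2-SVP//B3LYP-D3(BJ)/def2-SVP raises the barrier, counted from the separated molecules, by 4.3 kcal/mol; both barriers are in electronic energy in the gas phase. Set against B3LYP-D3(BJ)/def2-SVP, ωB97X-D/def2-TZVP//B3LYP-D3(BJ)/def2-SVP raises the barrier, counted from the separated molecules, by 8.3 kcal/mol; both barriers are in electronic energy in the gas phase.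

What remains is where the step leads. The step ends with a reaction energy of -25.6 kcal/mol at ωB97M-V/def2-TZVP//B3LYP-D3(BJ)/def2-SVP in the gas phase, in electronic energy, between the minima at the two ends of the path. It also comes with a reaction energy of -21.6 kcal/mol at B3LYP-D3(BJ)/def2-SVP in the gas phase, in electronic energy, between the minima at the two ends of the path. The calculation adds a reaction energy of -31.6 kcal/mol at ωB97M-V/def2-TZVP//B3LYP-D3(BJ)/def2-SVP in the gas phase, in electronic energy, between the separate, relaxed molecules of the two sides. The blind forecast of -30.0 kcal/mol for the reaction energy in electronic energy between the separate, relaxed molecules of the two sides at ωB97M-V/def2-TZVP//B3LYP-D3(BJ)/def2-SVP in the gas phase turned out 1.6 kcal/mol too high, which counts as a hit.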